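Look at the step as drawn, `COC(=O)[N:2]=[N+:8]=[N-:3].C[CH:6]=[CH2:1]>>COC(=O)[N:2]1[N:8]=[N:3][CH2:1][C@H:6]1C`, and begin with the bonds you have to make: N2-C6 and N3-C1 are the two new bonds. Nothing in the drawing breaks altogether. C6-C1 drops to a single bond, and N2-N8 drops to a single bond as well.

Now read the atoms off the two molecules, one at a time. In the azide `COC(=O)[N:2]=[N+:8]=[N-:3]` you find a chain of three nitrogens, N2, N8 and N3. N2 carries the methoxycarbonyl group, N8 in the middle bears the formal positive charge, and N3 at the end of the chain bears the formal negative charge. In the alkene `[CH2:1]=[CH:6]C` the double bond joins C6 and C1. C6 carries the methyl group, and C1 is the methylene end.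

Go on to the product, `COC(=O)[N:2]1[N:8]=[N:3][CH2:1][C@H:6]1C`, and trace the connections. N2 is now joined to C6, and N3 to C1. Walk round from N2 through N8, N3, C1 and C6 back to N2 and you have counted a ring of five atoms. The methoxycarbonyl group stays on N2, the methyl group stays on C6, and N8 and N3 are drawn with a double bond between them. C6 is drawn as a stereocentre.

As drawn, from left to right, this step is a 1,3-dipolar cycloaddition of an azide to an alkene.

To follow it along the path you need two conventions. Unless the sentence names something else, read every energy as electronic energy at B3LYP-D3(BJ)/def2-SVP in the gas phase and every barrier as measured from the complex of the two partners. As for the bonds, the bond orders are of Wiberg's kind, in the IAO basis and the charges are IAO charges.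

Keep your eye on the two atom pairs, N2 with C6 and N3 with C1. Once 3% of the stretch of the path in which the bonds change lies behind, the electronic energy at B3LYP-D3(BJ)/def2-SVP in the gas phase has come to 10.3 kcal/mol above the complex of the two partners; N2-C6 measures 2.54 Å (bond order 0.05), N3-C1 measures 2.66 Å (0.06).

Where does the transition state lie? The transition state is reached at 43% of the stretch of the path in which the bonds change.

And how high does it stand? You get a barrier of 17.7 kcal/mol at B3LYP-D3(BJ)/def2-SVP in the gas phase, in electronic energy, above the complex of the two partners, and beside it stands a barrier of 22.5 kcal/mol at ωB97M-V/def2-TZVP//B3LYP-D3(BJ)/def2-SVP in the gas phase, in electronic energy, above the complex of the two partners.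

How far have the bond changes come at that saddle point? Judged by how far the bond changes have come at the transition state, 33% on average (under 40% early, over 60% late), the transition state is early; the per cent of the stretch says where it lies on the way, which is another measure. Seen from end to end, the path runs in one stage.

Now go to the other side of the saddle point and take the same two pairs again, N2 with C6 and N3 with C1. Once 99% of the stretch of the path in which the bonds change lies behind, the electronic energy at B3LYP-D3(BJ)/def2-SVP in the gas phase has come to 15.1 kcal/mol below the complex of the two partners; N2-C6 measures 1.64 Å (bond order 0.86), N3-C1 measures 1.51 Å (0.97). From the point at 99% of that stretch the energy has 10.6 kcal/mol yet to fall to the minimum at the product end of the path. The step as a whole carries a reaction energy of -25.7 kcal/mol at B3LYP-D3(BJ)/def2-SVP in the gas phase, in electronic energy, between the minima at the two ends of the path.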